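How does a four-membered ketone give up methane and come out as a ketene on a three-membered ring, all in one step? Let us put the reaction on the board: `O=[C:5]1[CH2:3]C[C@@H:6]1[CH3:8]>>[CH4:8].O=[C:5]=[C:6]1C[CH2:3]1`.

We read the drawn structures. In the reactant, C6 is a ring carbon next to the carbonyl carbon C5, and it carries both H6 and the methyl carbon C8. On the other side of C5 sits the methylene C3. For methane to appear, C6-H6 breaks, C8-C6 breaks, and C8-H6 forms. For the ring to contract, C3-C5 breaks and C6-C3 forms. In the product, C5 stands outside the ring and is drawn with a double bond to C6.

We have two groups of events here, the loss of methane and the shift of C3. How far has each bond come at the saddle point?

The data set of Grambow, Pattanaik and Green reports no path followed down from this saddle point; it checked that the motion of the imaginary mode fits the bonds that change. The saddle point and the energies at B97-D3/def2-mSVP are the set's: electronic energies in the gas phase, each side as the set optimised it, the molecules of a side together as one complex. Ours, at B3LYP-D3(BJ)/def2-SVP on the set's geometries, are the bond orders (Wiberg, IAO basis), the IAO charges and any energy named at that level.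

We begin with the geometry, and the optimised saddle point shows 1.23 Å for C8-H6 and 1.99 Å for C6-C3 and 1.33 Å for C6-H6 and 1.64 Å for C3-C5 and 2.26 Å for C8-C6 at the transition state. For reference, the ring bond has a C3-C5 distance of 1.54 Å in the reactant, and the methyl bond has a C8-C6 distance of 1.52 Å.

Now the shares of change. On the methane side, C8-C6 has made 70% of its change in bond order at the transition state, C6-H6 has made 59% of its change in bond order, and C8-H6 has made 57% of its change in bond order. On the ring side, C3-C5 has made 21% of its change in bond order, and C6-C3 has made 18% of its change in bond order. Setting the two groups against each other, C8-C6 is further along than C3-C5 at the transition state, and at the transition state, C8-H6 is further along than C6-C3. Within the ring contraction itself, at the transition state, C3-C5 and C6-C3 are about equally far along.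

What about the bond between C6 and C5? The calculation finds a C6-C5 bond order of 1.35 at the transition state.

Where does the saddle point stand between the two sides? Over all five bonds, the several forming and breaking bonds have made 45% of their change in bond order on average, and this is a central transition state.

Only now do we ask about the energies. How high is the climb? The computed result is a barrier of 80.3 kcal/mol above the reactant. How do the two sides compare? The calculation has a reaction energy that comes to 30.3 kcal/mol. For the way back, it has a reverse barrier above the products' complex that comes to 50.0 kcal/mol. A second calculation, at the more reliable ωB97M-V/def2-TZVP//B3LYP-D3(BJ)/def2-SVP, gives this step a forward barrier of 90.5 kcal/mol. That calculation also gives this step a reaction energy of +38.0 kcal/mol.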